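`C[Si-:3](C)[S@@H+:8]C1(c2c(F)c(F)c(F)c(F)c2F)CC1`

One group differs. The sulfur in each reactant sits on a cyclopropane ring, and the ring carbon bonded to S8 carries the varied group: a pentafluorophenyl ring in one member, a cyclopropyl ring in the other. Nothing else changes.

I write both reactions out. For the pentafluorophenyl member: `C[Si-:3](C)[S@@H+:8]C1(c2c(F)c(F)c(F)c(F)c2F)CC1>>C[SiH:3](C)[S:8]C1(c2c(F)c(F)c(F)c(F)c2F)CC1`. For the cyclopropyl member: `C[Si-:3](C)[S@H+:8]C1(C2CC2)CC1>>C[SiH:3](C)[S:8]C1(C2CC2)CC1`.

Now I read the drawings. Si3 carries a negative formal charge. S8 carries a positive one and holds H8. Si3 and S8 are bonded in both drawings. H8 moves from S8 to Si3, so Si3-H8 forms and S8-H8 breaks. Both formal charges are gone in the product.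

Where does the change sit? I place it next to a reacting atom. The group is on neither Si3 nor S8, but its carbon is bonded to S8, an atom that loses a bond. Si3 lies beyond S8.

That leaves open questions. What does the swap do to the barrier? How far has each bond come at the transition state? Where does the step end?

I start with the barrier. For the energies, unless the sentence names something else, read every energy as electronic energy at ωB97M-V/def2-TZVP on geometries from B3LYP-D3(BJ)/def2-SVP in the gas phase and every barrier as measured from the reactant at its lowest located minimum. The pentafluorophenyl member has a barrier for the pentafluorophenyl member of 14.0 kcal/mol in electronic energy above the reactant at its lowest located minimum at ωB97M-V/def2-TZVP//B3LYP-D3(BJ)/def2-SVP in the gas phase. The cyclopropyl member has a barrier for the cyclopropyl member of 15.0 kcal/mol in electronic energy above the reactant at its lowest located minimum at ωB97M-V/def2-TZVP//B3LYP-D3(BJ)/def2-SVP in the gas phase. Set side by side, the barrier in electronic energy above the reactant at its lowest located minimum at ωB97M-V/def2-TZVP//B3LYP-D3(BJ)/def2-SVP in the gas phase of the pentafluorophenyl member lies 1.1 kcal/mol below that of the cyclopropyl member.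

Next come the transition states. Bond orders are Wiberg bond orders in the IAO basis, at B3LYP-D3(BJ)/def2-SVP. S8-H8 is the bond beside the group, and Si3-H8 is the one on the atom beyond. How do the two stand against each other in each member? At the transition state of the pentafluorophenyl member, Si3-H8 and S8-H8 are about equally far along. Turning to the other member, Si3-H8 and S8-H8 are about equally far along at the transition state of the cyclopropyl member.

Now I compare member with member. Do the distances or the shares of change differ? The two members are about the same in the Si3-H8 distance, the S8-H8 distance, the share of its change in bond order that Si3-H8 has made and the share of its change in bond order that S8-H8 has made, all at the transition state.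

Where on the path does the saddle point sit? The transition state is central in both members.

Now the end of the step. Each product has the former H8 on Si3 and a neutral S8. The reaction energy in electronic energy between the reactant and the product, each at its lowest located minimum at ωB97M-V/def2-TZVP//B3LYP-D3(BJ)/def2-SVP in the gas phase for the pentafluorophenyl member, -57.4 kcal/mol, is lower than that for the cyclopropyl member, -54.7 kcal/mol.

I take one more look at the two barriers, this time on the geometry's own footing. The barrier in electronic energy above the reactant at its lowest located minimum at B3LYP-D3(BJ)/def2-SVP in the gas phase for the cyclopropyl member, 10.9 kcal/mol, and that for the pentafluorophenyl member, 10.1 kcal/mol, are about the same.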